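`O=C[C@H]1[C@H](c2ccccc2)[C@@H:2]2[CH:3]=[CH:6][C@H:9]1[C:8](=O)[O:4]2`

Two bonds have to break, C9-C8 and C2-O4, and no pair of atoms that starts unbonded ends up bonded: `O=C[C@H]1[C@H](c2ccccc2)[C@@H:2]2[CH:3]=[CH:6][C@H:9]1[C:8](=O)[O:4]2>>O=[C:8]=[O:4].O=C[C@H]1[C@H](c2ccccc2)[CH:2]=[CH:3][CH:6]=[CH:9]1`. As drawn, from left to right, this step is a retro-Diels-Alder loss of carbon dioxide from the bicyclic adduct of a 2-pyrone and an alkene. Reading the reactant: C2 and C9 are the two bridgehead carbons, each with one hydrogen, and three bridges of two atoms each join them. One bridge is the double bond between C3 and C6, with C3 on C2 and C6 on C9. The second is the ester: C8 sits on C9 and carries a carbonyl oxygen, and O4 sits on C2. The third is a pair of unlabelled ring carbons, each with one hydrogen; the one bonded to C2 carries the phenyl group, and the one bonded to C9 carries the formyl group. Any two bridges close a six-membered ring. The two bonds that break are of different kinds: C9-C8 joins carbon to carbon, C2-O4 joins carbon to oxygen. C8 and O4 leave as carbon dioxide, and O4-C8 rises to a double bond. In the remaining ring, C3-C2 rises to a double bond, C9-C6 rises to a double bond, and C6-C3 drops to a single bond. The product is a six-membered carbocycle, a cyclohexadiene with its two double bonds conjugated through C3 and C6. Barriers are heights above the reactant at its lowest located minimum; all barriers rest on electronic energies from B3LYP-D3(BJ)/def2-SVP; no structure was relaxed in a solvent model: each such model acts on the gas-phase geometries as they are. This step has a barrier of 30.5 kcal/mol in the gas phase and one of 29.7 kcal/mol in a conductor-like polarizable continuum model of toluene: a change of -0.8 kcal/mol. Across the 400 steps counted in this class, eight of ten shifts lie from -1.2 kcal/mol to -0.3 kcal/mol, around a median of -0.9 kcal/mol; this step belongs to those counted and lies within that span. With a further step of the class in view, the estimate of the barrier in the conductor-like model of toluene is the value in the gas phase less 0.9 kcal/mol, plus or minus 0.6 kcal/mol, the farthest that the span runs from its median; the margin speaks of the shift alone and leaves open whether the continuum model is right; more than half of the median shift is margin here (0.6 kcal/mol of 0.9 kcal/mol): the direction carries to a further step, the size much less so. Worked through for this step, 30.5 kcal/mol less 0.9 kcal/mol equals 29.6 kcal/mol; computed in the conductor-like model of toluene, the barrier is 29.7 kcal/mol, a distance of 0.1 kcal/mol, inside the margin; with nothing taken off the gap would be 0.8 kcal/mol. This step's gas-phase barrier is better taken from ωB97M-V/def2-TZVP, which on the same geometries gives 37.6 kcal/mol.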